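The ring in which the bonds change has five atoms at the saddle point of this step: `Cl[C:3]#[N+:7][O-:1].CC(=O)OC[CH:9]=[C:2](C)C>>CC(=O)OC[C@@H:9]1[C:3](Cl)=[N:7][O:1][C:2]1(C)C`. Going round it, one meets C3, N7 and O1 of the chlorine-bearing reactant, then C2 and C9 of the alkene.

What does each reactant bring to that ring? In `[O-:1][N+:7]#[C:3]Cl`, a chain of three atoms runs from C3 through N7 to O1. C3 carries the chlorine and is joined to N7 by a triple bond, N7 bears a formal plus charge, and O1 bears a formal minus charge. The two ends of this chain are C3 and O1. In `CC(=O)OC[CH:9]=[C:2](C)C`, a double bond joins C9 to C2. C9 carries one hydrogen and a methylene group that holds the acetate ester, while C2 carries two methyl groups.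

Which end meets which? The drawn product answers this: C3 is bound to C9, and O1 is bound to C2, the carbon with the two methyl groups. C3-C9 forms and O1-C2 forms in the same step. C9-C2 drops to a single bond. C3-N7 is a triple bond in the reactant and a double bond in the product, and the formal charges on N7 and O1 are gone.

What does the product look like? The structure `CC(=O)OC[C@@H:9]1[C:3](Cl)=[N:7][O:1][C:2]1(C)C` holds a five-membered ring of C3, N7, O1, C2 and C9. The chlorine stays on C3, the two methyl groups stay on C2, and the ester arm stays on C9, which is drawn as a stereocentre.

How high is the barrier of this step?

Energies are electronic, at B3LYP-D3(BJ)/def2-SVP; the barrier is counted from the complex of the two partners; each number in a solvent rests on single points at the gas-phase geometries and is set against the gas phase; 0.5 kcal/mol or less counts as about the same. For this step the calculation gives a barrier of 12.6 kcal/mol in the gas phase.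

Acetonitrile raises the barrier by 0.4 kcal/mol in the conductor-like model and lowers it by 0.3 kcal/mol in SMD: both count as about the same as in the gas phase. Toluene raises the barrier by 0.2 kcal/mol in the conductor-like model and lowers it by 0.1 kcal/mol in SMD: both count as about the same as in the gas phase. Between the two solvents in the conductor-like model the barrier differs by 0.2 kcal/mol, which counts as about the same.

The charges are IAO charges. The labelled atoms are C3, N7 and O1 of the chlorine-bearing reactant and C9 and C2 of the alkene: C3-C9 and O1-C2 form at them, C9-C2 drops to a single bond, and C3-N7 goes from a triple bond to a double bond as drawn. The labelled atoms bear 0.18 e less charge, whatever its sign, at the transition state than at the reactant end of the path. In every 100 steps computed alike whose labelled atoms bear over 0.10 e less charge, signs aside, at the transition state, acetonitrile in the conductor-like model lowers the barrier in 30, raises it in 35 and leaves it about the same in 35: this step belongs to the 35 with about the same barrier; in SMD acetonitrile leaves this step's barrier about the same.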